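Three bonds are our business in `C[N:9]=[C:1]=Nc1ccccn1.C[C:4](=[O:7])[OH:2]>>C[NH:9]/[C:1](=N/c1ccccn1)[O:7][C:4](C)=[O:2]`: N9-H2 forms, C1-O7 forms and O2-H2 breaks. The step drawn here, read from left to right, is an addition of a carboxylic acid to a carbodiimide over a ring of six, giving the O-acylisourea.

What can you read off the structures? On the left, H2 sits on O2 of the acid, and O7 is doubly bonded to C4. In the carbodiimide, C1 stands between two nitrogens: N9 carries the methyl group, and the other nitrogen carries the pyridyl group. On the right, the former H2 sits on N9, and O7 bridges C1 and C4. What happens to the bonds around them? N9-C1 drops to a single bond, O7-C4 drops to a single bond, and C4-O2 rises to a double bond. Look at the two oxygens of the acid: they have swapped roles.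

Where do the structures of the calculation come from? The saddle point and the minima on both sides were optimised at B3LYP-D3(BJ)/def2-SVP, and every other level you meet today is a single point on those geometries. That leaves you with two open questions. How high is the barrier at each level? And how far apart do the levels put the reaction energy? Energies are given in electronic energy at B3LYP-D3(BJ)/def2-SVP in the gas phase and a barrier is counted from the separated molecules, unless something else is named.

Take the shifts first, each counted from the level of the geometry. Going from B3LYP-D3(BJ)/def2-SVP to M06-2X/6-31G(d)//B3LYP-D3(BJ)/def2-SVP, in electronic energy in the gas phase, raises the barrier, counted from the separated molecules, by 4.9 kcal/mol. Next in the order, going from B3LYP-D3(BJ)/def2-SVP to M06-2X/def2-TZVP//B3LYP-D3(BJ)/def2-SVP, in electronic energy in the gas phase, raises the barrier, counted from the separated molecules, by 8.2 kcal/mol. Now the other functional, with its two basis sets in turn. Going from B3LYP-D3(BJ)/def2-SVP to ωB97X-D/def2-SVP//B3LYP-D3(BJ)/def2-SVP, in electronic energy in the gas phase, raises the barrier, counted from the separated molecules, by 3.1 kcal/mol. And with the second basis set, going from B3LYP-D3(BJ)/def2-SVP to ωB97X-D/def2-TZVP//B3LYP-D3(BJ)/def2-SVP, in electronic energy in the gas phase, raises the barrier, counted from the separated molecules, by 8.1 kcal/mol.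

Now the barriers themselves, in the same order of levels. Where do we start? The calculation has a barrier that comes to 4.4 kcal/mol above the separated molecules, in electronic energy at B3LYP-D3(BJ)/def2-SVP in the gas phase. What does the first single point give you? You read a barrier that comes to 9.3 kcal/mol above the separated molecules, in electronic energy at M06-2X/6-31G(d)//B3LYP-D3(BJ)/def2-SVP in the gas phase. And the second? There you find a barrier that comes to 12.6 kcal/mol above the separated molecules, in electronic energy at M06-2X/def2-TZVP//B3LYP-D3(BJ)/def2-SVP in the gas phase. The third single point brings a barrier that comes to 7.5 kcal/mol above the separated molecules, in electronic energy at ωB97X-D/def2-SVP//B3LYP-D3(BJ)/def2-SVP in the gas phase. Then comes a barrier that comes to 12.5 kcal/mol above the separated molecules, in electronic energy at ωB97X-D/def2-TZVP//B3LYP-D3(BJ)/def2-SVP in the gas phase.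

Now turn to the other end of the path. Where does the product stand against the separated reactants? The level of the geometry gives a reaction energy of -21.8 kcal/mol between the separate, relaxed molecules of the two sides, in electronic energy at B3LYP-D3(BJ)/def2-SVP in the gas phase. For the first single point you read a reaction energy of -25.0 kcal/mol between the separate, relaxed molecules of the two sides, in electronic energy at M06-2X/6-31G(d)//B3LYP-D3(BJ)/def2-SVP in the gas phase. The second brings a reaction energy of -18.7 kcal/mol between the separate, relaxed molecules of the two sides, in electronic energy at M06-2X/def2-TZVP//B3LYP-D3(BJ)/def2-SVP in the gas phase. The third has a reaction energy of -23.6 kcal/mol between the separate, relaxed molecules of the two sides, in electronic energy at ωB97X-D/def2-SVP//B3LYP-D3(BJ)/def2-SVP in the gas phase. And the list closes with a reaction energy of -17.6 kcal/mol between the separate, relaxed molecules of the two sides, in electronic energy at ωB97X-D/def2-TZVP//B3LYP-D3(BJ)/def2-SVP in the gas phase.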